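Which bonds are made and broken in `C/[N:3]=[CH:1]/[CH:9]=[C:4](/c1ccc(Cl)cc1)[CH3:7]>>C[NH:3]/[CH:1]=[CH:9]\[C:4](c1ccc(Cl)cc1)=[CH2:7]`, and how high is the barrier of this step?

H7-N3 has to form and H7-C7 has to break. The step drawn here, read from left to right, is a [1,5] sigmatropic shift of hydrogen from a methyl group, cis to the imine carbon and facing the lone pair of nitrogen, to the nitrogen of a 1-azadiene, giving a dienamine.

The reactant holds a chain of five reacting atoms: N3, C1, C9, C4 and C7. Its double bonds are C1-N3 and C4-C9, and C9-C1 joins them as a single bond. N3 bears a methyl group and carries no hydrogen. As drawn, that methyl group is trans to C9 across C1-N3. C1 and C9 each bear one hydrogen. C4 bears the para-chlorophenyl group and C7, a methyl carbon with three hydrogens, H7 among them.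

In the product, N3 bears the former H7, the methyl group and C1. C1-N3 drops to a single bond. C9-C1 rises to a double bond, drawn with N3 and C4 cis to each other. C4-C9 drops to a single bond. C7-C4 rises to a double bond, and C7 is now a methylene end with two hydrogens.

In this class one molecule passes through the saddle point; level, geometries and harmonic frequencies: B3LYP-D3(BJ)/def2-SVP; an ideal gas, 298.15 K, 1 atm; barriers count from the reactant at its lowest located minimum. Three terms lead from the electronic barrier to the free energy of activation: zero-point energy, thermal enthalpy, and minus the temperature times the entropy, each as a change. A correction of -2.1 kcal/mol leads from this step's barrier of 25.2 kcal/mol in electronic energy to 23.1 kcal/mol in free energy. A median correction of -1.8 kcal/mol comes from 193 counted steps of the class; the range -2.2 kcal/mol to -1.2 kcal/mol covers four of five; the step told here lies inside that range. A margin of 0.6 kcal/mol around the electronic barrier less 1.8 kcal/mol took in at least four in five of these steps: keep it for a further step. Applied here the rule yields 23.4 kcal/mol, the calculation 23.1 kcal/mol; that leaves 0.3 kcal/mol, which is inside the margin.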